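Let us stand at the board and start with the groups on the reacting atoms in `[CH3:5][OH:7].CCO[C@H](C)[CH:6]=[O:9]>>[CH2:5]=[O:7].CCO[C@H](C)[CH2:6][OH:9]`. On the left, C5 carries three hydrogens, H5 among them, and O7, which in turn carries H7. In the partner, C6 is the aldehyde carbon, with O9 doubly bonded to it and one hydrogen on it. Next to C6 stands a stereocentre bearing a methyl group and an ethoxy group.

As drawn, from left to right, this step is an uncatalysed transfer of two hydrogens from an alcohol to a carbonyl group.

Reading across the arrow, H5-C6 and H7-O9 form, while H5-C5 and O7-H7 break. C5-O7 gains double-bond character and C6-O9 drops to a single bond. We have the saddle point and the minima on both sides as optimised at B3LYP-D3(BJ)/def2-SVP, and every other level we discuss is a single point on those geometries. What does each change of level do to the barrier of this step? How high is the barrier at each level? And what is the reaction energy at each?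

For what comes next, unless something else is named, an energy here is an electronic energy at B3LYP-D3(BJ)/def2-SVP in the gas phase and a barrier is counted from the separated molecules.

We begin by keeping the functional and swapping the basis set. In electronic energy in the gas phase, the change from B3LYP-D3(BJ)/def2-SVP to B3LYP-D3(BJ)/def2-TZVP//B3LYP-D3(BJ)/def2-SVP raises the barrier, counted from the separated molecules, by 5.7 kcal/mol. Now we bring in the other functional, with a basis set new to this discussion. In electronic energy in the gas phase, the change from B3LYP-D3(BJ)/def2-SVP to ωB97X-D/6-311+G(d,p)//B3LYP-D3(BJ)/def2-SVP raises the barrier, counted from the separated molecules, by 8.7 kcal/mol. We then keep that second functional and give it the basis set of our first change. In electronic energy in the gas phase, the change from B3LYP-D3(BJ)/def2-SVP to ωB97X-D/def2-TZVP//B3LYP-D3(BJ)/def2-SVP raises the barrier, counted from the separated molecules, by 8.3 kcal/mol.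

With the shifts on the board, we write down the barriers themselves, in the same order of levels. Keeping the structures of the saddle point and of the minima on both sides as B3LYP-D3(BJ)/def2-SVP gave them, the barrier in electronic energy above the separated molecules in the gas phase is 19.1 kcal/mol at B3LYP-D3(BJ)/def2-SVP, 24.8 kcal/mol at B3LYP-D3(BJ)/def2-TZVP, 27.8 kcal/mol at ωB97X-D/6-311+G(d,p) and 27.4 kcal/mol at ωB97X-D/def2-TZVP.

Now we turn to the two sides of the arrow. For the first functional, the calculation gives a 0.8 kcal/mol reaction energy at B3LYP-D3(BJ)/def2-SVP in the gas phase, in electronic energy, between the separate, relaxed molecules of the two sides and a 2.0 kcal/mol reaction energy at B3LYP-D3(BJ)/def2-TZVP//B3LYP-D3(BJ)/def2-SVP in the gas phase, in electronic energy, between the separate, relaxed molecules of the two sides. The second functional comes out at a 1.3 kcal/mol reaction energy at ωB97X-D/6-311+G(d,p)//B3LYP-D3(BJ)/def2-SVP in the gas phase, in electronic energy, between the separate, relaxed molecules of the two sides and a 1.7 kcal/mol reaction energy at ωB97X-D/def2-TZVP//B3LYP-D3(BJ)/def2-SVP in the gas phase, in electronic energy, between the separate, relaxed molecules of the two sides.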